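`C[CH:3]=[N+:8]=[N-:2].C[C:4]#[C:5]C(F)(F)F>>C[C@H:3]1[N:8]=[N:2][C:5](C(F)(F)F)=[C:4]1C`

`C[CH:3]=[N+:8]=[N-:2].C[C:4]#[C:5]CO>>C[C@@H:3]1[N:8]=[N:2][C:5](CO)=[C:4]1C`

The pair shown is made of two reactions of a single class: each time, from left to right as drawn, a 1,3-dipolar cycloaddition of a diazo compound to an alkyne.

The trifluoromethyl member and the hydroxymethyl member have the same diazo compound on the left-hand side: a chain of C3, N8 and N2, with a methyl group and a hydrogen on C3, a positive formal charge on N8 and a negative one on N2. Beside it stands an alkyne, with C4 triple-bonded to C5 and a methyl group on C4. The right-hand side of each reaction is one molecule, a five-membered ring of C3, N8, N2, C5 and C4, with no formal charges. As a synthetic chemist, I read the bonds next. C3-C4 and N2-C5 are the two new bonds, and they close the ring. C3-N8, double on the left, drops to a single bond. C4-C5, triple on the left, is a double bond on the right. No pair of atoms joined on the left-hand side comes apart. The one group changed sits on C5: a trifluoromethyl group in the trifluoromethyl member, a hydroxymethyl group in the hydroxymethyl member. On the left-hand side it is attached to the alkyne carbon C5. On the right-hand side it is attached to C5 as a ring carbon bonded to N2. On both sides, it sits directly on an atom whose bonds change.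

The level B3LYP-D3(BJ)/def2-SVP and the gas phase are common to the four reaction energies; both reaction energies are defined alike: the difference between the separate, relaxed molecules of the two sides, with the left-hand side subtracted; structures are not part of the comparison: reactants and products are those of B3LYP-D3(BJ)/def2-SVP, and so are the harmonic frequencies; lower means further towards the negative; at 1.0 kcal/mol or less apart, two reaction energies are too close to call; each free energy is that of ideal gases at 1 atm and 298.15 K; where two molecules become one, the free motion of two is traded for vibration in one, and the entropy so lost puts the reaction energy in free energy above the electronic one.

For the reaction energy in electronic energy the calculation returns -57.0 kcal/mol for the trifluoromethyl member and -57.1 kcal/mol for the hydroxymethyl member; neither is named as the lower, since 0.1 kcal/mol is too close to call.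

In free energy the reaction energy of the trifluoromethyl member is -39.2 kcal/mol and that of the hydroxymethyl member -37.3 kcal/mol, so that the trifluoromethyl member lies 1.9 kcal/mol lower.

The hydroxymethyl member's reaction energy less the trifluoromethyl member's equals the energy of an exchange on paper, in which the hydroxymethyl member's reaction runs forwards and the trifluoromethyl member's backwards.

From electronic energy to free energy, +17.8 kcal/mol is the shift of the trifluoromethyl member's reaction energy and +19.8 kcal/mol that of the hydroxymethyl member's; the difference reads -0.1 kcal/mol in electronic energy and +1.9 kcal/mol in free energy and so changes by 2.0 kcal/mol.

For this class the count runs over 329 pairs, which draw on 315 reactions: the median shift of a reaction energy is 17.5 kcal/mol in size, the median change of a difference 0.5 kcal/mol; eight in ten differences change by 1.3 kcal/mol or less; 261 pairs can be ranked in electronic energy, and in free energy the ranking is unchanged in 231, reversed in none and lost, as too close, in 30; this pair is one of the pairs counted for the class.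

On a further pair from this class, the difference in electronic energy is kept as the estimate in free energy, with 1.3 kcal/mol either way covering eight cases out of ten; the ranking is kept in 231 of 261 ranked pairs; single reaction energies are shifted at least twice as much, 17.5 kcal/mol against 0.5 kcal/mol in the median; the accuracy of the harmonic treatment is not what these counts test.

Held against that rule, this pair's difference changes by 2.0 kcal/mol, outside the rule's 1.3 kcal/mol; and a ranking is possible in free energy (the trifluoromethyl member lower) but not in electronic energy.

How often such an estimate holds was counted on some computed cases of the class; for further cases it may hold less often.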